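`CC(=O)[C:2]#[N+:6][N-:8]C.C[C@@H](C(F)(F)F)[CH:5]=[O:4]`

Notes to self, one step. Groups at the reacting atoms: C2 carries an acetyl group, N8 carries a methyl group, and N6 between them has no substituent. In the other molecule, C5 is an aldehyde carbon: it holds one hydrogen, its double bond to O4, and a side-chain carbon bearing a methyl group, a trifluoromethyl group and a hydrogen, with the configuration of that side-chain carbon drawn. The whole reaction with its labels: `CC(=O)[C:2]#[N+:6][N-:8]C.C[C@@H](C(F)(F)F)[CH:5]=[O:4]>>CC(=O)[C:2]1=[N:6][N:8](C)[C@H:5]([C@@H](C)C(F)(F)F)[O:4]1`.

As drawn, from left to right, this step is a 1,3-dipolar cycloaddition of a nitrile imine to a carbonyl group.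

On the left stand two separate molecules. One is the nitrile imine, an open chain running from C2 through N6 to N8, with a triple bond C2-N6, a formal positive charge on N6 and a formal negative charge on N8. The other is the aldehyde. On the right stands one molecule with no formal charges, a five-membered ring made of C2, N6, N8, C5 and O4. Two bonds form: C2-O4 joins the nitrile imine carbon to the carbonyl oxygen, and N8-C5 joins the methyl-bearing nitrogen to the aldehyde carbon. O4-C5 drops to a single bond. C2-N6 is drawn as a double bond in the product. N8 has three single bonds there, to N6, to C5 and to its methyl carbon. C5 has four different neighbours in the product: O4, N8, a hydrogen and the side-chain carbon, and the drawing gives it a defined configuration.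

Each reaction energy is taken between the separate, relaxed molecules of the two sides; one set of geometries, optimised at B3LYP-D3(BJ)/def2-SVP, serves both levels; the comparison is of electronic energies in the gas phase. The reaction energy of this step is -55.0 kcal/mol at B3LYP-D3(BJ)/def2-SVP, -46.9 kcal/mol at B3LYP-D3(BJ)/def2-TZVP; that is a shift of +8.1 kcal/mol. For this class (67 counted steps), the shift has a median of +6.4 kcal/mol, eight of ten from +5.2 kcal/mol to +7.9 kcal/mol; this step, one of those counted, lies over that span. On a further step of the class, add 6.4 kcal/mol to its reaction energy at B3LYP-D3(BJ)/def2-SVP to estimate the one at B3LYP-D3(BJ)/def2-TZVP, allowing 1.5 kcal/mol (how far the span above reaches from its median); that margin is on the change of level alone. For this step the rule yields -55.0 kcal/mol plus 6.4 kcal/mol, that is -48.6 kcal/mol; at B3LYP-D3(BJ)/def2-TZVP the calculation gives -46.9 kcal/mol, a gap of 1.7 kcal/mol, outside the margin. With the geometries unchanged, a better level, ωB97M-V/def2-TZVP, gives this step a reaction energy of -59.5 kcal/mol.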